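On the board we have `C/[N+:7]([O-:9])=[CH:2]/C1CC1.C/[CH:4]=[CH:5]/C=O>>C[N:7]1[O:9][C@@H:4](C)[C@H:5](C=O)[C@@H:2]1C1CC1`. C2 carries a cyclopropyl group and a hydrogen, and it is double-bonded to N7. N7 carries a methyl group and the formally negative O9. In the other molecule, C4 carries a methyl group, C5 carries the formyl group, and a double bond joins the two. The step drawn here, read from left to right, is a 1,3-dipolar cycloaddition of a nitrone to an alkene. C2-C5 forms, O9-C4 forms, C2-N7 drops to a single bond and C5-C4 drops to a single bond. The product on the right holds a five-membered ring.

How high should the climb be? The forecaster reasoned that the aldehyde group would lower the alkene's empty orbital and speed the addition. The methyl group on C4 should raise the barrier slightly. The forecaster argued that trading two pi bonds for two sigma bonds should release plenty of energy. It expected the lost conjugation between aldehyde and alkene to limit that gain.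

Now we need a convention. The level is ωB97M-V/def2-TZVP//B3LYP-D3(BJ)/def2-SVP in the gas phase, the energies are given in electronic energy and a barrier is counted from the separated molecules, unless something else is named. The path computed for this step runs through the exo saddle point. For the saddle point we find a 10.5 kcal/mol barrier at ωB97M-V/def2-TZVP//B3LYP-D3(BJ)/def2-SVP in the gas phase, in electronic energy, above the separated molecules. On the height of this saddle point: the blind forecast of 16.0 kcal/mol for the barrier in electronic energy above the separated molecules at ωB97M-V/def2-TZVP//B3LYP-D3(BJ)/def2-SVP in the gas phase turned out 5.5 kcal/mol too high.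

Let us walk through the kinds of energy. With zero-point energy we have a 12.3 kcal/mol barrier at ωB97M-V/def2-TZVP//B3LYP-D3(BJ)/def2-SVP in the gas phase, in electronic energy with zero-point energy, above the separated molecules. Enthalpy comes out as an 11.4 kcal/mol barrier at ωB97M-V/def2-TZVP//B3LYP-D3(BJ)/def2-SVP in the gas phase, in enthalpy, above the separated molecules. For free energy the calculation has a 26.3 kcal/mol barrier at ωB97M-V/def2-TZVP//B3LYP-D3(BJ)/def2-SVP in the gas phase, in free energy (harmonic, 1 atm), above the separated molecules. Treating the low modes differently, we write a 26.3 kcal/mol barrier at ωB97M-V/def2-TZVP//B3LYP-D3(BJ)/def2-SVP in the gas phase, in free energy (low modes after Grimme, 1 atm), above the separated molecules. The standard state of a free energy for dissolved molecules is the agreed reference concentration at which each species is counted. Changing the standard state, we come to a 24.4 kcal/mol barrier at ωB97M-V/def2-TZVP//B3LYP-D3(BJ)/def2-SVP in the gas phase, in free energy (harmonic, 1 M), above the separated molecules. With the low modes treated differently once more, we write a 24.4 kcal/mol barrier at ωB97M-V/def2-TZVP//B3LYP-D3(BJ)/def2-SVP in the gas phase, in free energy (low modes after Grimme, 1 M), above the separated molecules.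

Now we keep the geometries and change the level. One set of structures, the saddle point and the minima on both sides as optimised at B3LYP-D3(BJ)/def2-SVP, gives a barrier in electronic energy above the separated molecules in the gas phase of 6.0 kcal/mol at B3LYP-D3(BJ)/def2-SVP, 16.2 kcal/mol at B3LYP/6-31G(d), 11.4 kcal/mol at ωB97X-D/6-311+G(d,p) and 10.5 kcal/mol at ωB97M-V/def2-TZVP. We compare each with the geometry's own level. In electronic energy in the gas phase, the change from B3LYP-D3(BJ)/def2-SVP to B3LYP/6-31G(d)//B3LYP-D3(BJ)/def2-SVP raises the barrier, counted from the separated molecules, by 10.2 kcal/mol. Likewise, in electronic energy in the gas phase, the change from B3LYP-D3(BJ)/def2-SVP to ωB97X-D/6-311+G(d,p)//B3LYP-D3(BJ)/def2-SVP raises the barrier, counted from the separated molecules, by 5.4 kcal/mol.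

Last come the continuum models. At B3LYP-D3(BJ)/def2-SVP, in electronic energy, a conductor-like polarizable continuum model of acetonitrile in place of the gas phase raises the barrier, counted from the separated molecules, by 3.2 kcal/mol. Likewise, at B3LYP-D3(BJ)/def2-SVP, in electronic energy, the SMD (solvation model based on density) continuum model of acetonitrile in place of the gas phase raises the barrier, counted from the separated molecules, by 3.0 kcal/mol. Turning to the other solvent, at B3LYP-D3(BJ)/def2-SVP, in electronic energy, a conductor-like polarizable continuum model of toluene in place of the gas phase raises the barrier, counted from the separated molecules, by 1.6 kcal/mol. With its second model, at B3LYP-D3(BJ)/def2-SVP, in electronic energy, the SMD (solvation model based on density) continuum model of toluene in place of the gas phase raises the barrier, counted from the separated molecules, by 2.4 kcal/mol.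

Where does the step lead? The path has a reaction energy of -19.1 kcal/mol at ωB97M-V/def2-TZVP//B3LYP-D3(BJ)/def2-SVP in the gas phase, in electronic energy, between the minima at the two ends of the path. The geometry's own level has a reaction energy of -11.5 kcal/mol at B3LYP-D3(BJ)/def2-SVP in the gas phase, in electronic energy, between the minima at the two ends of the path. The separated species have a reaction energy of -28.5 kcal/mol at ωB97M-V/def2-TZVP//B3LYP-D3(BJ)/def2-SVP in the gas phase, in electronic energy, between the separate, relaxed molecules of the two sides. The blind forecast of -26.0 kcal/mol for the reaction energy in electronic energy between the separate, relaxed molecules of the two sides at ωB97M-V/def2-TZVP//B3LYP-D3(BJ)/def2-SVP in the gas phase turned out 2.5 kcal/mol too high.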